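Two reactions to start with, side by side: `CC/[CH:9]=[N+:2](/C)[O-:3].O=C(C(F)(F)F)[CH:6]=[CH2:7]>>CC[C@H:9]1[N:2](C)[O:3][C@H:6](C(=O)C(F)(F)F)[CH2:7]1` for the trifluoroacetyl member and `CC/[CH:9]=[N+:2](/C)[O-:3].C[CH:6]=[CH2:7]>>CC[C@@H:9]1[N:2](C)[O:3][C@@H:6](C)[CH2:7]1` for the methyl member. The first reactant is the same in both, `CC/[CH:9]=[N+:2](/C)[O-:3]`. Here C9 carries an ethyl group and is double-bonded to N2, N2 carries a methyl group and the positive charge, and O3 on N2 carries the negative charge. The second reactant is an alkene with a methylene end at C7 and a substituted carbon at C6.

Read across the two drawings and the bond changes are plain. Two bonds form: C9-C7 and O3-C6. C9-N2 drops to a single bond, and C7-C6 drops to a single bond as well. The products, `CC[C@@H]1C[C@@H](C(=O)C(F)(F)F)ON1C` and `CC[C@H]1C[C@H](C)ON1C`, each hold a ring of five atoms, with nitrogen and oxygen as neighbours in it.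

Four further alkenes take the same place in the same reaction: `[CH2:7]=[CH:6][Se]C` in the methylseleno member, `[CH2:7]=[CH:6][N+](=O)[O-]` in the nitro member, `[CH2:7]=[CH:6]OC` in the methoxy member and `[CH2:7]=[CH:6]C(F)(F)F` in the trifluoromethyl member. That makes six members, and the one thing that changes is the group on C6. It stands directly on a reacting atom, right where O3 comes in to bond, and one atom away from C7.

The drawings sort the six by the atom that joins the group to C6. That atom is carbon in the methyl, trifluoromethyl and trifluoroacetyl members, oxygen in the methoxy member, selenium in the methylseleno member and nitrogen in the nitro member. Within the carbon set, the trifluoromethyl and trifluoroacetyl groups both carry three fluorines, and the trifluoroacetyl group alone has a carbonyl on C6.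

A chemist planning this reaction has plain questions. How high is the climb for the trifluoroacetyl member, how high for the methyl member, and where do the other four stand? Which other quantity moves along with that climb from member to member?

One note on the energies: unless the sentence names something else, read every energy as electronic energy at ωB97M-V/def2-TZVP on geometries from B3LYP-D3(BJ)/def2-SVP in the gas phase and every barrier as measured from the separated molecules. For these six reactions the calculation finds a range of 10.1 kcal/mol between the lowest and the highest value of the barrier in electronic energy above the separated molecules at ωB97M-V/def2-TZVP//B3LYP-D3(BJ)/def2-SVP in the gas phase in the series. Where does each member stand? In rising order of the barrier in electronic energy above the separated molecules at ωB97M-V/def2-TZVP//B3LYP-D3(BJ)/def2-SVP in the gas phase: the trifluoroacetyl member, 5.2 kcal/mol; the nitro member, 8.6 kcal/mol; the trifluoromethyl member, 12.1 kcal/mol; the methylseleno member, 13.7 kcal/mol, and the methoxy member, 14.0 kcal/mol, about the same; the methyl member, 15.3 kcal/mol.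

The obvious quantity to try next is the energy of the whole reaction, from reactants to ring. In rising order of the reaction energy in electronic energy between the separate, relaxed molecules of the two sides at ωB97M-V/def2-TZVP//B3LYP-D3(BJ)/def2-SVP in the gas phase: the nitro member, -37.8 kcal/mol, and the methoxy member, -36.9 kcal/mol, about the same; the methyl member, -34.7 kcal/mol, and the trifluoromethyl member, -34.4 kcal/mol, about the same; the methylseleno member, -33.2 kcal/mol; the trifluoroacetyl member, -30.9 kcal/mol. Does the reaction energy go along with the barrier here?

Among the six members, in seven of the twelve pairs that differ in both, the lower barrier in electronic energy above the separated molecules at ωB97M-V/def2-TZVP//B3LYP-D3(BJ)/def2-SVP in the gas phase goes with the higher reaction energy between the separate, relaxed molecules of the two sides, in the other five with the lower: the two do not go one way together; in two further pairs the barrier differs though the reaction energy does not.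

Now to C6, the atom that carries the group. Charges come into it here, and bond orders with them: bond orders are Wiberg bond orders in the IAO basis and charges are IAO charges, at B3LYP-D3(BJ)/def2-SVP. At the start of the path the calculation has C6 with a charge of 0.08 e at the reactant end of the path for the methoxy member, C6 with a charge of -0.09 e at the reactant end of the path for the methyl member and C6 with a charge of -0.07 e at the reactant end of the path for the nitro member. The remaining three members have C6 with a charge of -0.17 e at the reactant end of the path for the trifluoromethyl member, C6 with a charge of -0.17 e at the reactant end of the path for the trifluoroacetyl member and C6 with a charge of -0.26 e at the reactant end of the path for the methylseleno member. Does that starting charge line up with the barrier? Across the series the barrier in electronic energy above the separated molecules at ωB97M-V/def2-TZVP//B3LYP-D3(BJ)/def2-SVP in the gas phase shows no usable straight-line relation with the charge on C6 at the reactant end of the path.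

And at the transition state itself? In rising order of the charge on C6 at the transition state: the methylseleno member, -0.23 e; the trifluoroacetyl member, -0.18 e; the trifluoromethyl member, -0.15 e; the nitro member, -0.08 e, and the methyl member, -0.06 e, about the same; the methoxy member, 0.11 e. Does the charge on C6 at the transition state go along with the barrier here?

Among the six members, in eight of the thirteen pairs that differ in both, the lower barrier in electronic energy above the separated molecules at ωB97M-V/def2-TZVP//B3LYP-D3(BJ)/def2-SVP in the gas phase goes with the more negative charge on C6 at the transition state, in the other five with the more positive: the two do not go one way together; in one further pair the barrier differs though that charge does not.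

O3 is the atom that bonds to C6. What does it carry at the transition state? In rising order of the charge on O3 at the transition state: the methoxy member, -0.50 e; the methyl member, -0.46 e, and the methylseleno member, -0.46 e, about the same; the trifluoromethyl member, -0.42 e; the nitro member, -0.39 e, and the trifluoroacetyl member, -0.39 e, about the same.

How far along the path does the transition state come? The transition state is early in all six members. Taking the two members we began with, the two forming bonds have made 35% of their change in bond order on average at the transition state of the trifluoroacetyl member, and the two forming bonds have made 38% of their change in bond order on average at the transition state of the methyl member. For the nitro and methoxy members, the two forming bonds have made 36% of their change in bond order on average at the transition state of the nitro member, and the two forming bonds have made 36% of their change in bond order on average at the transition state of the methoxy member. The last pair reads the same way: the two forming bonds have made 38% of their change in bond order on average at the transition state of the trifluoromethyl member, and the two forming bonds have made 39% of their change in bond order on average at the transition state of the methylseleno member.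

How evenly do the two new bonds share that change? The optimised structures give a synchronicity of 0.57 at the transition state of the trifluoroacetyl member, a synchronicity of 0.68 at the transition state of the nitro member and a synchronicity of 0.92 at the transition state of the methyl member. The other three members have a synchronicity of 0.83 at the transition state of the methoxy member, a synchronicity of 0.84 at the transition state of the methylseleno member and a synchronicity of 0.88 at the transition state of the trifluoromethyl member. Which of the two new bonds has come further in the trifluoroacetyl and nitro members? At the transition state of the trifluoroacetyl member, O3-C6 is less advanced than C9-C7, and at the transition state of the nitro member, O3-C6 is less advanced than C9-C7.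

That leaves the plainest thing a chemist can ask of a transition state: how far apart are the atoms that are bonding? C9-C7 is the new bond at the methylene end of the alkene. In rising order of the length of C9-C7 at the transition state: the trifluoroacetyl member, 2.00 Å; the nitro member, 2.04 Å; the methylseleno member, 2.10 Å, and the methoxy member, 2.13 Å, and the trifluoromethyl member, 2.13 Å, about the same; the methyl member, 2.17 Å. O3-C6 is the new bond at the carbon that bears the group. In rising order of the length of O3-C6 at the transition state: the trifluoromethyl member, 2.15 Å, and the methyl member, 2.16 Å, about the same; the methylseleno member, 2.20 Å; the methoxy member, 2.24 Å, and the nitro member, 2.24 Å, about the same; the trifluoroacetyl member, 2.40 Å. Does the O3-C6 distance at the transition state go along with the barrier here?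

Among the six members, in ten of the twelve pairs that differ in both, the lower barrier in electronic energy above the separated molecules at ωB97M-V/def2-TZVP//B3LYP-D3(BJ)/def2-SVP in the gas phase goes with the longer O3-C6 distance at the transition state, in the other two with the shorter; in two further pairs the barrier differs though that distance does not. The members are compared by their endo transition states, and the exo ones are left out.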